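`CC(=O)[C:8](=[O:4])[CH2:9][SiH:1](C)C`

In this case the silicon atom Si1 carries one hydrogen and two methyl groups and is bonded to the methylene carbon C9. Next to C9 stands the carbonyl carbon C8 with its oxygen O4, and C8 bears an acetyl group on its other side, so two carbonyl groups sit side by side. The step as drawn is `CC(=O)[C:8](=[O:4])[CH2:9][SiH:1](C)C>>CC(=O)[C:8]([O:4][SiH:1](C)C)=[CH2:9]`. As drawn, from left to right, this step is a 1,3-shift of a silyl group from carbon to oxygen. Si1-O4 forms and Si1-C9 breaks, while C8-O4 drops to a single bond and C9-C8 rises to a double bond. In the drawing on the right Si1 still bears its hydrogen and both methyl groups, and the acetyl group stays on C8.

From the structures one would expect silicon to be held by C9 and O4 at once as it crosses. The forecaster reasoned that the two bonds at silicon would therefore change together. The forecaster reasoned that the path should run as a single smooth stage around one transition state. The forecaster judged that a strongly exothermic step should bring the transition state before the midpoint, with the carbon skeleton still closer to the reactant. The forecaster expected the diketone framework to lower the barrier, since O4 would sit at an already electron-poor carbonyl.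

The path itself can now be followed from the reactant end. For the energies that come next, barriers are counted from the minimum at the reactant end of the path; unless something else is named they are given in electronic energy, in the gas phase, at B3LYP-D3(BJ)/def2-SVP. For the bonds, the charges are IAO charges and the bond orders are of Wiberg's kind, in the IAO basis.

For Si1, with its two partners O4 and C9, at 24% of the stretch of the path in which the bonds change the electronic energy at B3LYP-D3(BJ)/def2-SVP in the gas phase is 27.0 kcal/mol above the minimum at the reactant end of the path, with Si1-O4 at 2.22 Å (bond order 0.18), Si1-C9 at 2.06 Å (0.69).

Where does the transition state lie? The transition state lies at 51% of the stretch of the path in which the bonds change. Again at Si1, at 51% of the stretch of the path in which the bonds change the electronic energy at B3LYP-D3(BJ)/def2-SVP in the gas phase is 36.6 kcal/mol above the minimum at the reactant end of the path, with Si1-O4 at 2.01 Å (bond order 0.39), Si1-C9 at 2.30 Å (0.36).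

The point at 51% of that stretch is not the path's end: its energy stands 46.6 kcal/mol above the minimum at the product end of the path. The step has a reaction energy of -10.0 kcal/mol in electronic energy between the minima at the two ends of the path at B3LYP-D3(BJ)/def2-SVP in the gas phase.

How high is the barrier? The calculation gives a 33.4 kcal/mol barrier in electronic energy above the minimum at the reactant end of the path at ωB97M-V/def2-TZVP//B3LYP-D3(BJ)/def2-SVP in the gas phase. Along the path itself the climb comes out as a 36.6 kcal/mol barrier in electronic energy above the minimum at the reactant end of the path at B3LYP-D3(BJ)/def2-SVP in the gas phase. The blind forecast of 30.0 kcal/mol for the barrier in electronic energy above the minimum at the reactant end of the path at B3LYP-D3(BJ)/def2-SVP in the gas phase came out 6.6 kcal/mol too low.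

As for the position of the transition state, the blind forecast that the transition state would be early does not hold: judged by how far the bond changes have come at the transition state, 53% on average (under 40% early, over 60% late), the transition state is central; the per cent of the stretch says where it lies on the way, which is another measure. Si1-O4 reaches half of its change at 51% of the stretch of the path in which the bonds change, and Si1-C9 reaches half of its change at 48% of that stretch. Regarding the two bonds at Si1, the blind forecast that the two bonds would change together along the path is left without a verdict here. The forecast that the path would run in one stage holds: the path has a single stage.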